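I start with the drawing: `[H]/[N:2]=[CH:4]/C.C[CH:3](C)[CH2:5][OH:8]>>C[CH:4]([NH2:2])[CH:3](C)C.[O:8]=[CH2:5]`. The forecaster reasoned that this should be a group transfer through a cyclic arrangement of six atoms. I fix the atoms before going on. Partner A is `C[CH:3](C)[CH2:5][OH:8]`, which bears C3, C5, H8 and O8, and partner B is `[H]/[N:2]=[CH:4]/C`, which bears N2 and C4. C5 carries O8 and is bonded to C3. C3 carries two methyl groups. C4 carries one methyl group and is double-bonded to N2. N2 carries one hydrogen. Now the bonds. Two bonds form: C3-C4 and H8-N2. Two bonds break: C3-C5 and O8-H8. C5-O8 rises to a double bond. C4-N2 drops to a single bond. The ring runs through C3, C4, N2, H8, O8 and C5.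

Now the forecaster's reasoning. The forecaster pictured the alkyl analogue of a hydride transfer from an alcohol to an imine. The forecaster judged that the crux would be C3 passing from C5 to C4. An alkyl carbon should be a poor bridging group. It could not offer the three-center bonding that a hydrogen would offer. Both partial bonds at C3 should be long and weak at the saddle point. Carbon-carbon bond energy would be lost before anything came back. O8 should push electron density into C3-C5 as H8 leaves. The forecaster thought this help would be modest for a migrating carbon. The forecaster expected a barrier well above those of hydride transfers.

The forecaster reasoned that the step would trade one carbon-carbon single bond for another and an oxygen-hydrogen bond for a nitrogen-hydrogen bond. It would also turn a carbon-nitrogen double bond into a carbon-oxygen double bond. A balanced reaction and a symmetric ring should give a central transition state. The forecaster expected C3-C5 and C3-C4 to be stretched to similar lengths there.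

I leave the forecast now and go to the calculation. Is there a true saddle point? The optimised structure has a single imaginary frequency of 424i cm-1, and the path has a single stage. In that motion, O8-H8 makes up 45% of the stretching of the four forming and breaking bonds in the imaginary mode, and C3-C5 makes up 35% of the stretching of the four forming and breaking bonds in the imaginary mode.

How high is the climb? Energies are given in electronic energy at ωB97M-V/def2-TZVP//B3LYP-D3(BJ)/def2-SVP in the gas phase, unless something else is named, and a barrier is counted from the separated molecules. I take two barriers in turn. One comes out as a barrier of 58.1 kcal/mol in electronic energy above the separated molecules at B3LYP-D3(BJ)/def2-SVP in the gas phase. The other is a barrier of 69.7 kcal/mol in electronic energy above the separated molecules at ωB97M-V/def2-TZVP//B3LYP-D3(BJ)/def2-SVP in the gas phase. The blind forecast of 68.0 kcal/mol for the barrier in electronic energy above the separated molecules at ωB97M-V/def2-TZVP//B3LYP-D3(BJ)/def2-SVP in the gas phase was 1.7 kcal/mol too low, which counts as a hit.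

What do the two molecules pay to reach that geometry? The electronic distortion energy of partner A at B3LYP-D3(BJ)/def2-SVP in the gas phase, 142.1 kcal/mol, is larger than that of partner B, 10.1 kcal/mol. What comes back? Against that cost stands an electronic interaction energy of -94.0 kcal/mol between the two distorted partners at the transition state at B3LYP-D3(BJ)/def2-SVP in the gas phase.

Now the geometry, one bond at a time. The breaking carbon-carbon bond comes up here. The path has C3-C5 at 1.54 Å at the reactant end of the path and C3-C5 at 2.20 Å at the transition state. The forecast of 2.15 Å for C3-C5 was 0.05 Å too short, which counts as a hit.

The forming carbon-carbon bond is my next stop. The path has C3-C4 at 1.56 Å at the product end of the path and C3-C4 at 2.50 Å at the transition state. The forecast of 2.20 Å for C3-C4 was 0.30 Å too short.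

H8 is the other travelling atom. Its old bond shows O8-H8 at 0.98 Å at the reactant end of the path and O8-H8 at 1.68 Å at the transition state. Its new bond shows H8-N2 at 1.06 Å and H8-N2 at 1.02 Å at the product end of the path.

Which orbital pairing is the narrower one? The gap from the HOMO of partner B to the LUMO of partner A at B3LYP-D3(BJ)/def2-SVP, 8.3 eV, is larger than the gap from the HOMO of partner A to the LUMO of partner B at B3LYP-D3(BJ)/def2-SVP, 7.3 eV. Next I want charges and bond orders. The bond orders are of Wiberg's kind, in the IAO basis and the charges are IAO charges, at B3LYP-D3(BJ)/def2-SVP. Across the ring, partner A has taken up 0.20 e of charge at the transition state, and partner B has given up 0.20 e of charge at the transition state.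

Last question: where does the saddle point stand along the path? I go bond by bond. C3-C5 has made 57% of its change in bond order at the transition state, and C3-C4 has made 29% of its change in bond order. O8-H8 has made 85% of its change in bond order, and H8-N2 has made 81% of its change in bond order. The four forming and breaking bonds have made 63% of their change in bond order on average. The blind forecast that the transition state would be central does not hold: the saddle point is late.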